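`[Au+:2]<-1(<-[C:4]2N(C=CN2c2c(cccc2C)C)c2c(C)cccc2C)<-[C:1](c2c([NH2:5])cc(cc2-c2ccc(cc2)OC)-c2ccccc2)#[C:3]1C`

On both sides of the step, gold atom Au2 stays bonded to carbene carbon C4, C3 carries its methyl group, and C1 remains attached to an aromatic ring bearing a phenyl group and a methoxyphenyl group. The step is drawn here: `[Au+:2]<-1(<-[C:4]2N(C=CN2c2c(cccc2C)C)c2c(C)cccc2C)<-[C:1](c2c([NH2:5])cc(cc2-c2ccc(cc2)OC)-c2ccccc2)#[C:3]1C>>[Au:2](<-[C:4]1N(c2c(cccc2C)C)C=CN1c1c(C)cccc1C)[C:1]1=[C:3](C)[NH2+:5]c2cc(-c3ccccc3)cc(-c3ccc(cc3)OC)c12`

Behind both energies and geometries stands the neural network potential OrbMol v2. The ligands on Au2 at the start include a dixylyl imidazolylidene carbene. The other ligand on Au2 is the alkyne C1-C3, held side-on. C1 bears the aromatic ring, and the amino nitrogen N5 sits on the ring carbon next to the one attached to C1. As the drawing has it, C3-N5 forms, and Au2-C3 breaks. What happens here is the closure of a five-membered ring by a neighbouring heteroatom on a gold-bound alkyne. The new ring contains N5, C3, C1 and the aromatic carbons that link N5 to C1, and N5 keeps its hydrogens in the product. The complex is a singly charged cation, taken without a counterion.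

The drawing leaves several matters open. How far is N5 from C3 at the top of the barrier, and how much of the hold of gold on C3 survives there? Does gold settle onto C1 as the ring forms? Does the alkyne unit stretch early or late? Does the line through C4, Au2 and C1 stay straight?

The ring-forming atoms and the departing metal come first in the geometry. At the top of the barrier C3-N5 is 2.26 Å, in the final form 1.52 Å. In the starting form Au2-C3 is 2.22 Å, at the top of the barrier 2.62 Å, in the final form 2.98 Å. The remaining gold contact and its angle follow. At the top of the barrier Au2-C1 measures 2.10 Å; it is 2.21 Å in the starting form and 2.05 Å in the final form. In the starting form the angle Au2-C1-C3 is 74°, at the top of the barrier 100°, in the final form 122°. The former alkyne unit and the carbene axis complete the shape. C1-C3 goes from 1.24 Å in the starting form to 1.26 Å at the top of the barrier and to 1.34 Å in the final form. At the top of the barrier the angle C4-Au2-C1 is 170°, in the final form 169°.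

The energies then finish the account of this step. OrbMol v2 imitates ωB97M-V/def2-TZVPD, and a small network taught at that level on like steps corrected its electronic energies. Zero-point energy is left out of the electronic energies. The zero is the starting form, with gas-phase electronic energy. The ring closure has an 11.7 kcal/mol barrier. The barrier rests on one initial conformer. The second minimum sits 8.2 kcal/mol below the first.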